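The ring of atoms in which the bonds change is that of the reactant in `C[C:8]1=[C:7](c2ccc(C(F)(F)F)cc2)[CH2:6][O:4][S@@:3](=O)[CH2:2]1>>C[C:8]([C:7](c1ccc(C(F)(F)F)cc1)=[CH2:6])=[CH2:2].O=[S:3]=[O:4]`. As drawn, from left to right, this step is a retro-hetero-Diels-Alder loss of sulfur dioxide from a sultine to a diene.

Read from sulfur, the ring of the reactant runs S3, O4, C6, C7, C8, C2 and back to S3, six atoms in all. No atom in the drawn structures bears a formal charge. The sulfur atom S3 is singly bonded to O4 and C2, carries a further oxygen by a double bond, and is drawn with a defined configuration. C2 and C6 are methylene carbons: C2 stands between S3 and C8, and C6 stands between C7 and O4. The one carbon-carbon double bond of the ring is C8-C7. C8 carries a methyl group, and C7 carries a phenyl ring with a trifluoromethyl group para to the point of attachment.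

Two bonds break, C2-S3 and C6-O4, each joining a methylene carbon to a ring heteroatom, and the one molecule becomes two. C8-C7 drops to a single bond. C2-C8 and C7-C6 each rise to a double bond, and O4-S3 rises to a double bond. At the saddle point the reacting atoms form a ring of six atoms, and the shape of the transition state is endo. The organic product is a diene with methylene ends at C2 and C6, a methyl group on C8 and the substituted phenyl ring on C7. In sulfur dioxide, S3 now bears O4 and the second oxygen, each by a double bond.

Measured from the reactant at its lowest located minimum, the two barriers share one level, B3LYP-D3(BJ)/def2-SVP, which also gave geometries and harmonic frequencies; the gas counts as ideal, 1 atm, 298.15 K; in this class one molecule passes through the saddle point. Zero-point energy, thermal enthalpy and entropy all change on the way up; the first two changes, and minus the temperature times the third, make the electronic barrier a free energy of activation. -1.2 kcal/mol: that is the correction of this step, whose barrier is 17.9 kcal/mol in electronic energy and 16.7 kcal/mol in free energy. In the 324 steps counted for this class the median correction is -1.9 kcal/mol, four in five from -2.3 kcal/mol to -1.2 kcal/mol; this step's correction lies at the upper end of that range. To estimate a further step of this class, take 1.9 kcal/mol off its electronic barrier and expect to be within 0.7 kcal/mol, as for at least four in five counted steps. Applied here the rule yields 16.0 kcal/mol, the calculation 16.7 kcal/mol; that leaves 0.7 kcal/mol, which is inside the margin.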